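The first molecule is `C[C:1]#[N+:3][CH2-:4]`. A methyl group sits on C1, C1 is bonded to N3, and N3 carries the methylene end C4. As drawn, N3 bears the formal positive charge and C4 the formal negative one. The second molecule is `C/[CH:7]=[CH:2]/C1OCCO1`. Its double bond joins C7 and C2. C7 carries a methyl group and one hydrogen, while C2 carries a cyclic acetal and one hydrogen. The acetal is a five-membered ring with two oxygen atoms. The ring carbon between those oxygens is the atom bonded to C2.

Which new bonds are open to these two molecules? C1 and C4 must each bond to one of C2 and C7, and that assignment can be made in two ways. Path 2 is `C[C:1]#[N+:3][CH2-:4].C/[CH:7]=[CH:2]/C1OCCO1>>C[C:1]1=[N:3][CH2:4][C@H:7](C)[C@H:2]1C1OCCO1`: C1-C2 forms and C4-C7 forms. Path 1 is `C[C:1]#[N+:3][CH2-:4].C/[CH:7]=[CH:2]/C1OCCO1>>C[C:1]1=[N:3][CH2:4][C@H:2](C2OCCO2)[C@H:7]1C`: C1-C7 forms and C4-C2 forms. Each path makes two new carbon-carbon bonds, and on both C2-C7 drops to a single bond and C1-N3 drops from a triple to a double bond. The product of either path holds a new five-membered ring. Its atoms are C1, N3, C4, C2 and C7. On path 2 the acetal-bearing C2 ends up bonded to C1, the ring carbon with the methyl group. On path 1 the same C2 ends up bonded to the ring methylene C4, and the two methyl-bearing carbons C1 and C7 are neighbours.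

What would one expect from these structures alone? The forecaster reasoned that the first molecule would bend on approach and that C1 would take on carbene-like character. It reasoned that the acetal oxygens would pull electron density inductively and that the empty orbital of the alkene would be polarized toward C7. The forecaster judged that the acetal would be by far the larger of the two substituents. Path 1 was thought to send C1 to the electron-deficient C7 and let the slim methylene end C4 meet the acetal-bearing C2. Path 2 was expected to press the methyl-bearing C1 against the acetal-bearing C2 and to pair the carbene-like end with the carbon of smaller orbital coefficient. The forecaster thought that the substituents would act only weakly and that polarization and size would both point the same way. The forecaster expected that path 1 would have the lower barrier.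

Unless something else is named, barriers are counted from the separated molecules and given in electronic energy, in the gas phase, at ωB97M-V/def2-TZVP//B3LYP-D3(BJ)/def2-SVP. For the two barriers, the blind forecast that path 1 would have the lower barrier does not hold: the barrier in electronic energy above the separated molecules at ωB97M-V/def2-TZVP//B3LYP-D3(BJ)/def2-SVP in the gas phase on path 1, 5.6 kcal/mol, and that on path 2, 5.1 kcal/mol, are about the same.

How wide is the gap between them? The barrier in electronic energy above the separated molecules at ωB97M-V/def2-TZVP//B3LYP-D3(BJ)/def2-SVP in the gas phase of path 2 and that of path 1 lie 0.5 kcal/mol apart, which counts as about the same. Path 2 and path 1 lie too close to name a winner.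

What does each path look like at its saddle point? By bond order is meant the Wiberg bond order in the IAO basis, at B3LYP-D3(BJ)/def2-SVP. Path 2 comes first, where C1 meets the acetal-bearing C2 and C4 meets C7. C1-C2 at the transition state of path 2, 2.44 Å, is shorter than C4-C7, 2.54 Å. In terms of progress, C4-C7 and C1-C2 are about equally far along at the transition state of path 2. Path 1 pairs the atoms the other way round. C1-C7 at the transition state of path 1, 2.41 Å, is shorter than C4-C2, 2.53 Å. At the transition state of path 1, C1-C7 and C4-C2 are about equally far along.

How do the two saddle points stand against each other? The transition state is early in both paths, and the two paths are about the same in the mean share of their change in bond order that the two forming bonds have made and the synchronicity, all at the transition state. What differs between them is the pairing of atoms: the acetal-bearing C2 meets C1 on path 2 and C4 on path 1.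

What lies at the other end of each path? The products are `CC1=NC[C@H](C)[C@H]1C1OCCO1` and `CC1=NC[C@H](C2OCCO2)[C@H]1C`, the same atoms in two different arrangements. The reaction energy in electronic energy between the separate, relaxed molecules of the two sides at ωB97M-V/def2-TZVP//B3LYP-D3(BJ)/def2-SVP in the gas phase on path 1, -80.1 kcal/mol, and that on path 2, -79.3 kcal/mol, are about the same.

One pair of barriers remains, from the level on which the geometries were optimised. The barrier in electronic energy above the separated molecules at B3LYP-D3(BJ)/def2-SVP in the gas phase on path 1, 2.9 kcal/mol, and that on path 2, 2.1 kcal/mol, are about the same.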